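`C/[CH:7]=[C:5](\C)[CH:4]=O`

Look at the ring in which the bonds change: four atoms, C7, H7, C4 and C5, and that ring is what the reacting atoms make at the saddle point. Now trace it in the starting molecule, `C/[CH:7]=[C:5](\C)[CH:4]=O`. C7 carries H7 and is doubly bonded to C5. C5 carries the aldehyde carbon C4. What has to happen for `C[C:7]#[C:5]C` and `[CH2:4]=O` to come out of this? H7 has to cross from one carbon to another. C7-H7 breaks. C4-H7 forms. C5-C4 breaks, and the aldehyde carbon leaves with its oxygen, its own hydrogen and H7. What remains between C7 and C5? The drawn double bond becomes the triple bond of the alkyne, with one methyl group at each end.

So you have the step in front of you: one molecule in, two molecules out, through a saddle point that closes a ring of four reacting atoms. The saddle point and the minima on both sides of it were optimised at B3LYP-D3(BJ)/def2-SVP; the other levels you will meet are single points on those geometries. Two things are open. How high is the barrier of this step? And how far does the answer depend on the level that you ask?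

Before any energy, fix the convention: the level is B3LYP-D3(BJ)/def2-SVP in the gas phase and the energies are given in electronic energy, unless something else is named; a barrier is counted from the minimum at the reactant end of the path.

Take the differences between levels to begin with. What does the change to the same functional and basis set minus the dispersion term do? In the calculation, set against B3LYP-D3(BJ)/def2-SVP, B3LYP/def2-SVP//B3LYP-D3(BJ)/def2-SVP moves the barrier, counted from the minimum at the reactant end of the path, by 0.6 kcal/mol, which counts as about the same, both in electronic energy in the gas phase. And the change to the other functional with the triple-zeta basis set? Here, set against B3LYP-D3(BJ)/def2-SVP, ωB97M-V/def2-TZVP//B3LYP-D3(BJ)/def2-SVP moves the barrier, counted from the minimum at the reactant end of the path, by 0.2 kcal/mol, which counts as about the same, both in electronic energy in the gas phase.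

Now the barriers themselves, in the same order of levels: on the geometries optimised at B3LYP-D3(BJ)/def2-SVP, the saddle point's and those of the minima on both sides, the barrier in electronic energy above the minimum at the reactant end of the path in the gas phase comes to 93.2 kcal/mol at B3LYP-D3(BJ)/def2-SVP, 92.7 kcal/mol at B3LYP/def2-SVP and 93.1 kcal/mol at ωB97M-V/def2-TZVP.

One question is left: what does the step cost between its two end points? For the geometry's own level the calculation finds a 45.5 kcal/mol reaction energy in electronic energy between the minima at the two ends of the path at B3LYP-D3(BJ)/def2-SVP in the gas phase. The next level yields a 44.0 kcal/mol reaction energy in electronic energy between the minima at the two ends of the path at B3LYP/def2-SVP//B3LYP-D3(BJ)/def2-SVP in the gas phase. The last level returns a 42.9 kcal/mol reaction energy in electronic energy between the minima at the two ends of the path at ωB97M-V/def2-TZVP//B3LYP-D3(BJ)/def2-SVP in the gas phase.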